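The bonds to be made and broken carry their labels in `Clc1ccccc1/[CH:3]=[CH:2]/[CH2:8][B:6]1OCCO1>>Clc1ccccc1[C@H:3]([CH:2]=[CH2:8])[B:6]1OCCO1`: B6-C3 forms and B6-C8 breaks. The step drawn here, read from left to right, is a 1,3-borotropic shift of an allylboron compound.

What is the starting molecule? It is an open chain of three carbons, C3, C2 and C8, with boron on one terminal carbon and an aryl ring on the other. C3 and C2 are joined by a double bond, drawn trans, with the aryl ring on C3 and C8 on C2. C8 is a methylene carbon, and it carries the boron atom B6.

What sits at boron? B6 bears two oxygen atoms as well as its carbon. The two oxygens are linked by a two-carbon bridge, and the ring formed in this way has five members: one boron, two oxygens and two carbons. This ring passes through the step untouched.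

What sits at the other two carbons of the chain? C3 bears one hydrogen and a benzene ring, and that ring has a chlorine on the carbon next to the one attached to C3. C2 bears one hydrogen.

What becomes of the bonds within the chain? C8-C2 rises to a double bond, and C2-C3 drops to a single bond.

What is new in the product? C8 is now the methylene end of a terminal vinyl group and bears no boron. C3 now carries four different groups, namely hydrogen, the chlorinated aryl ring, B6 and C2, and it is drawn as a stereocentre with one definite configuration.

Electronic energies in the gas phase, barriers from the reactant at its lowest located minimum; both levels on geometries from B3LYP-D3(BJ)/def2-SVP.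

44.1 kcal/mol at B3LYP/def2-SVP, 41.5 kcal/mol at B3LYP-D3(BJ)/def2-SVP: this step's barrier moves by -2.6 kcal/mol between the two. That move has a median of -2.5 kcal/mol in its class (49 steps computed alike) and runs from -3.0 kcal/mol to -1.6 kcal/mol in eight of ten: this step lies inside that span. For a next step of this class computed alike: add the class's median to the barrier at B3LYP/def2-SVP and allow for 0.9 kcal/mol: in eight of ten or more of these steps the sum lay that near the barrier at B3LYP-D3(BJ)/def2-SVP. This step's own sum, 41.6 kcal/mol, misses its barrier at B3LYP-D3(BJ)/def2-SVP by 0.1 kcal/mol: within the allowance; with nothing added the two barriers lie 2.6 kcal/mol apart; this step is one of the 49 steps counted.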